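A: Take the structures as drawn: `CC(C)(C)C1C(=O)C(=CC(C=1)=O)[NH:6][CH:7]CC(C)C.[CH:3](C#N)=[CH2:5]>>C([CH:3][CH2:5][C@H:7]([NH:6]C1=CC(=O)C=C(C1=O)C(C)(C)C)CC(C)C)#N`. The forecaster reasoned that attack of the radical C7 at the unsubstituted end C5 would be the favourable mode.

B: What does that step count as?

A: As drawn, the step is an attack of a carbon radical on an alkene that bears an acceptor group.

B: And what did the forecaster make of the new radical on C3?

A: It reasoned that the cyano group would stabilise that radical. The forecaster also expected the swap of a pi bond for a sigma bond to make the step clearly exothermic.

B: What about the nitrogen next to C7?

A: Its lone pair should make the radical nucleophilic and well matched to the alkene. The forecaster argued that the aminoquinone partly ties up that lone pair, and it reasoned that this would raise the barrier slightly.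

B: The isobutyl chain?

A: The forecaster thought the chain would cost only a small penalty at C7.

B: How did it arrive at a height?

A: It assumed a small electronic barrier from separated partners. Counting from the two partners held together should add to that, and the free energy correction should add a little more.

B: And the forming bond?

A: An early transition state would go with an exothermic addition and a low barrier. The forecaster concluded that C7-C5 would be long at that point.

B: Now the calculation. What are its terms?

A: Counting starts at the partners' complex, in gas-phase free energy (low modes treated after Grimme, 298 K, 1 atm). OrbMol v2 (a neural network potential) yielded both energies and geometries.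

B: How high is the climb?

A: The calculation returns a 15.6 kcal/mol barrier. The blind forecast of 9.5 kcal/mol for the barrier turned out 6.1 kcal/mol too low. The barrier starts from a single arrangement and conformer of the partners, and a lower one may exist.

B: And the balance of the step?

A: Next comes a reaction energy of -5.0 kcal/mol from one end of the path to the other.

B: What of the alkene bond, C5-C3?

A: The optimised structures have C5-C3 measuring 1.33 Å at the reactant end, C5-C3 measuring 1.37 Å at the saddle and C5-C3 measuring 1.49 Å in the path's last minimum.

B: And C7-N6, beside the radical centre?

A: Here the structures show C7-N6 of length 1.29 Å at the reactant end of the path, C7-N6 measuring 1.36 Å at the saddle point and C7-N6 measuring 1.44 Å at the product end.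

B: That leaves the new bond.

A: For that bond the structures give a C7-C5 separation of 1.56 Å at the end of the path and C7-C5 measuring 2.20 Å at the transition state. The forecast of 2.30 Å for C7-C5 lay 0.10 Å too long. The potential aims to copy ωB97M-V with def2-TZVPD. Not drawn is a hydrogen bond at the start, from a hydrogen on nitrogen of the substrate to a carbonyl oxygen of the substrate.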